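What can be read off the drawing before any number is asked for? In `Clc1ccc([N:5]=[N+:2]=[N-:3])cc1.CC(=O)OC[C:4]#[C:1]C>>CC(=O)OC[c:4]1[n:5](-c2ccc(Cl)cc2)[n:2][n:3][c:1]1C` the azide and the alkyne join: N5, which carries the chlorophenyl ring, forms a new bond to C4, and N3 forms a new bond to C1. C1 carries a methyl group, and C4 carries the acetoxymethyl group. The second member keeps the same azide and the methyl group on C1, but its alkyne is `C[C:1]#[C:4]c1ncco1`, with an oxazol-2-yl ring on C4. The one change sits directly on an atom that gains a bond. In the acetoxymethyl member a methylene carbon stands on C4, and the ester oxygen is bonded to that methylene carbon. In the oxazol-2-yl member C4 is bonded straight to the ring carbon that lies between the ring nitrogen and the ring oxygen.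

What should that change do? The forecaster reasoned that the ester could pull only weakly across the saturated carbon. It thought that alkyne would keep the frontier orbitals of a plain dialkyl alkyne and pair poorly with the azide. The oxazol-2-yl ring should conjugate with the triple bond and lower the empty pi orbital of the alkyne. The forecaster expected that ring to polarize the triple bond as well, with C1 as the electrophilic end for N3 to attack. It concluded that the oxazol-2-yl member would have the lower barrier by a definite gap.

Here the level is ωB97M-V/def2-TZVP//B3LYP-D3(BJ)/def2-SVP in the gas phase, energies are told in electronic energy and a barrier is measured from the complex of the two partners, save where something else is named. The blind forecast that the oxazol-2-yl member would have the lower barrier does not hold: the barrier in electronic energy above the complex of the two partners at ωB97M-V/def2-TZVP//B3LYP-D3(BJ)/def2-SVP in the gas phase for the acetoxymethyl member, 25.2 kcal/mol, is lower than that for the oxazol-2-yl member, 26.3 kcal/mol. Written as one difference, the barrier in electronic energy above the complex of the two partners at ωB97M-V/def2-TZVP//B3LYP-D3(BJ)/def2-SVP in the gas phase of the oxazol-2-yl member lies 1.1 kcal/mol above that of the acetoxymethyl member. On the size of that difference, the blind forecast of 3.0 kcal/mol for the gap by which the oxazol-2-yl member would lie below the other, both barriers taken in electronic energy above the complex of the two partners at ωB97M-V/def2-TZVP//B3LYP-D3(BJ)/def2-SVP in the gas phase, came out 4.1 kcal/mol too large.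

Two barriers say nothing yet about the structures at the saddle point. How far have the bonds come, and what sits on the atoms? The charges are IAO charges and the bond orders are of Wiberg's kind, in the IAO basis, at B3LYP-D3(BJ)/def2-SVP. The bond to ask about is N5-C4, at the carbon that holds the changed group, and then N3-C1 at the methyl end. The two members are about the same in the share of its change in bond order that N5-C4 has made, the share of its change in bond order that N3-C1 has made, the charge on N5, the charge on N3 and the charge on C4, all at the transition state.

In the acetoxymethyl member, is either bond further along? At the transition state of the acetoxymethyl member, N3-C1 and N5-C4 are about equally far along. And where on the path does the saddle point stand in each case? The transition state is early in both members.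

The charge on C1, the carbon with the methyl group, is still to be named. The acetoxymethyl member shows -0.01 e on C1 at the transition state of the acetoxymethyl member, and the oxazol-2-yl member shows 0.01 e on C1 at the transition state of the oxazol-2-yl member.

Where does the step end once the ring has closed? The reaction energy in electronic energy between the minima at the two ends of the path at ωB97M-V/def2-TZVP//B3LYP-D3(BJ)/def2-SVP in the gas phase for the acetoxymethyl member, -66.4 kcal/mol, is lower than that for the oxazol-2-yl member, -63.6 kcal/mol.

One question remains: what do the same two barriers look like with the method used for the geometries? The acetoxymethyl member has a barrier for the acetoxymethyl member of 21.3 kcal/mol in electronic energy above the complex of the two partners at B3LYP-D3(BJ)/def2-SVP in the gas phase. The oxazol-2-yl member has a barrier for the oxazol-2-yl member of 23.2 kcal/mol in electronic energy above the complex of the two partners at B3LYP-D3(BJ)/def2-SVP in the gas phase.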